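The forecaster could see the drawn structures and the list of bonds that change, and it could see no number from any calculation. The step as drawn is `[CH2:4]([C:6]#[CH:3])[CH:2]=[O:5]>>[cH:6]1[cH:3][o:5][cH:2][cH:4]1`. On the left stands an open chain. The terminal alkyne carbon C3 is triple-bonded to C6, C6 is joined to the methylene carbon C4, and C4 carries both H4 and the aldehyde carbon C2 with its oxygen O5. On the right stands a ring of five atoms: O5, C3, C6, C4 and C2. Neither the triple bond nor the aldehyde group is drawn there. Two bonds form, O5-C3 and C6-H4, and one breaks, C4-H4.

What should this cost? The forecaster pictured the attack of O5 on C3 and the passage of H4 from C4 to C6 as coupled motions in one transition state. It reasoned that the hydrogen on C4 should be easy to move. The forecaster expected a cost all the same from the tight three-centre hydrogen shift. It expected a second cost from bending the linear alkyne while O5 closes the ring. The forecaster inferred its barrier from these costs and from the absence of any catalyst or proton relay.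

What should the crossing point look like? The forecaster expected a stretched C4-H4 that had not yet gone, because O5-C3 would have to progress enough to make C6 an acceptor. It reasoned that oxygen attack on a hardly polarized alkyne should need close approach before bonding develops. The forecaster judged that a strong driving force and a costly rearrangement of atoms should place the transition state midway between the two ends.

Now the climb. Barriers are counted from the minimum at the reactant end of the path; unless something else is named they are given in electronic energy, in the gas phase, at M06-2X/def2-TZVP//B3LYP-D3(BJ)/def2-SVP. With the saddle point and the minima on both sides kept as optimised at B3LYP-D3(BJ)/def2-SVP, the barrier in electronic energy above the minimum at the reactant end of the path in the gas phase comes to 54.4 kcal/mol at B3LYP-D3(BJ)/def2-SVP, 54.2 kcal/mol at ωB97M-V/def2-TZVP and 55.1 kcal/mol at M06-2X/def2-TZVP. The blind forecast of 52.0 kcal/mol for the barrier in electronic energy above the minimum at the reactant end of the path at M06-2X/def2-TZVP//B3LYP-D3(BJ)/def2-SVP in the gas phase came out 3.1 kcal/mol too low. The step as a whole has a -35.9 kcal/mol reaction energy in electronic energy between the minima at the two ends of the path at M06-2X/def2-TZVP//B3LYP-D3(BJ)/def2-SVP in the gas phase.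

Where do the atoms stand at the top of that climb? The reacting atoms there form a ring of six atoms, and three distances describe the changes that matter here. For O5-C3 the calculation has O5-C3 measuring 1.36 Å at the product end of the path and O5-C3 measuring 1.40 Å at the transition state. The forecast of 1.95 Å for O5-C3 came out 0.55 Å too long. The optimised structures have C4-H4 measuring 1.11 Å at the reactant end of the path and C4-H4 measuring 1.18 Å at the transition state. The forecast of 1.35 Å for C4-H4 came out 0.17 Å too long. The third distance belongs to the bond that receives the hydrogen, with C6-H4 measuring 1.09 Å at the product end of the path and C6-H4 measuring 1.51 Å at the transition state.

Which atoms carry the motion across the barrier? The crossing has a single imaginary frequency of 728i cm-1. Of the stretching of the three forming and breaking bonds in the imaginary mode, C6-H4 makes up 90%. Of the stretching of the three forming and breaking bonds in the imaginary mode, C4-H4 makes up 9%. Of the stretching of the three forming and breaking bonds in the imaginary mode, O5-C3 makes up 1%.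

The last question needs a measure of bonding. The charges are IAO charges and the bond orders are of Wiberg's kind, in the IAO basis, at B3LYP-D3(BJ)/def2-SVP. The three bonds that form or break carry a bond order of 1.05 for O5-C3 at the transition state, a bond order of 0.62 for C4-H4 and a bond order of 0.23 for C6-H4. The three bonds of the frame carry a bond order of 1.27 for C2-C4, a bond order of 1.31 for O5-C2 and a bond order of 1.62 for C6-C3. Set against the two ends of the path, O5-C3 stands at 94% of its change in bond order. In the same comparison, C4-H4 stands at 32% of its change in bond order. C6-H4 stands at 24% of its change in bond order. As for the sequence, along the path C6-H4 lags behind O5-C3, and along the path C4-H4 lags behind O5-C3. The three forming and breaking bonds have made 50% of their change in bond order on average at the transition state. The blind forecast that the transition state would be central holds: the saddle point is central.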